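Which bonds have to be made and which broken in `O=c1o[cH:5][cH:3][cH:9][c:8]1F.C1CC1[C:2]#[CH:1]>>O=C1O[C@@H:5]2[CH:3]=[CH:9][C@@:8]1(F)[CH:1]=[C:2]2C1CC1`?

As drawn, from left to right, this step is a Diels-Alder reaction of a 2-pyrone with an alkyne. Start with what is new on the product side. Two bonds form, C8-C1 and C5-C2, and each joins a carbon of the pyrone to a carbon of the alkyne. No bond on the drawing breaks outright; what else changes is bond order. C1-C2, the triple bond of the alkyne, drops to a double bond in the product. In the pyrone, C8-C9 drops to a single bond, C3-C5 drops to a single bond, and C9-C3 rises to a double bond. Now the molecules themselves. The pyrone is a six-membered ring holding one oxygen, with a carbonyl group next to that oxygen. Its partner is a terminal alkyne carrying a cyclopropyl group. The product is bicyclic: C5 and C8 are its bridgeheads, linked by the ester unit of ring oxygen and carbonyl carbon, by C3 and C9, and by C2 and C1. Both bridgeheads are drawn as stereocentres. Beyond the new bonds, C8 bears fluorine and the carbonyl carbon, C5 bears the ring oxygen and a hydrogen, C2 bears the cyclopropyl group, and C1 bears a hydrogen.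

One set of geometries, optimised at B3LYP-D3(BJ)/def2-SVP, serves both levels; all energies are electronic energies in the gas phase; a reaction energy is the difference between the separate, relaxed molecules of the two sides. This step's reaction energy is -37.9 kcal/mol at B3LYP-D3(BJ)/def2-SVP and -31.3 kcal/mol at B3LYP-D3(BJ)/def2-TZVP: a shift of +6.6 kcal/mol. Over 389 counted steps of this class, the median shift is +7.0 kcal/mol and eight of ten fall between +6.3 kcal/mol and +8.0 kcal/mol; this step, one of those counted, lies inside that span. As to a further step of the class, the reaction energy at B3LYP-D3(BJ)/def2-TZVP is estimated as the one at B3LYP-D3(BJ)/def2-SVP plus 7.0 kcal/mol, usually to within 1.0 kcal/mol, as far as that span reaches from the median; the margin is on the shift between the two levels alone, not on how accurate either level is. On this step: -37.9 kcal/mol plus 7.0 kcal/mol gives -30.9 kcal/mol; the value computed at B3LYP-D3(BJ)/def2-TZVP is -31.3 kcal/mol, a gap of 0.4 kcal/mol, inside the margin.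

How often such an estimate holds was counted on some computed cases of the class; for further cases it may hold less often.

With the geometries unchanged, a better level, ωB97M-V/def2-TZVP, gives this step a reaction energy of -40.7 kcal/mol.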